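`CC(C)c1c[cH:1][cH:7][cH:4][c:11]1[O:3][CH2:6][CH:2]=[CH2:8]`

The bond to be made is C4-C8 and the bond to be broken is O3-C6, in the step `CC(C)c1c[cH:1][cH:7][cH:4][c:11]1[O:3][CH2:6][CH:2]=[CH2:8]>>CC(C)C1=C[CH:1]=[CH:7][C@@H:4]([CH2:8][CH:2]=[CH2:6])[C:11]1=[O:3]`. In the reactant, O3 joins the ring carbon C11 to the methylene carbon C6 of the allyl chain, whose other end is the terminal carbon C8. C4 is the ring carbon next to C11 that carries a hydrogen; the other ring neighbour of C11 carries the isopropyl group. In the product, C4 holds the allyl chain through C8 and keeps its hydrogen, and C11 carries O3 as a carbonyl oxygen. C11-O3 rises to a double bond, C6-C2 rises to a double bond, and C2-C8 drops to a single bond. The step drawn here, read from left to right, is a Claisen-type [3,3]-sigmatropic rearrangement of an allyl vinyl or allyl aryl ether, sulfide or amine.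

The saddle point and the minima on both sides were optimised at B3LYP-D3(BJ)/def2-SVP, in the gas phase; each further level here is a single point on those geometries. At the saddle point, six of the eight labelled atoms form a ring in a boat shape, and a bond that changes lies outside it. How high is the barrier at the level of the geometries? What is the reaction energy? And what do other levels give for this one saddle point?

For these questions, unless the sentence names something else, read every energy as electronic energy at B3LYP-D3(BJ)/def2-SVP in the gas phase and every barrier as measured from the reactant at its lowest located minimum. The calculation starts from a 36.3 kcal/mol barrier at B3LYP-D3(BJ)/def2-SVP in the gas phase, in electronic energy, above the reactant at its lowest located minimum. For the step from end to end, it has a 9.1 kcal/mol reaction energy at B3LYP-D3(BJ)/def2-SVP in the gas phase, in electronic energy, between the reactant and the product, each at its lowest located minimum.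

The first change is the basis set, with the functional kept. This single point gives a 33.9 kcal/mol barrier at B3LYP-D3(BJ)/def2-TZVP//B3LYP-D3(BJ)/def2-SVP in the gas phase, in electronic energy, above the reactant at its lowest located minimum. The two ends of the step stand at an 8.0 kcal/mol reaction energy at B3LYP-D3(BJ)/def2-TZVP//B3LYP-D3(BJ)/def2-SVP in the gas phase, in electronic energy, between the reactant and the product, each at its lowest located minimum. Set against B3LYP-D3(BJ)/def2-SVP, B3LYP-D3(BJ)/def2-TZVP//B3LYP-D3(BJ)/def2-SVP lowers the barrier, counted from the reactant at its lowest located minimum, by 2.4 kcal/mol; both barriers are in electronic energy in the gas phase.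

The second change is the functional, with that basis set kept. Here the saddle point comes out at a 42.7 kcal/mol barrier at ωB97X-D/def2-TZVP//B3LYP-D3(BJ)/def2-SVP in the gas phase, in electronic energy, above the reactant at its lowest located minimum. The two ends of the step now stand at a 7.0 kcal/mol reaction energy at ωB97X-D/def2-TZVP//B3LYP-D3(BJ)/def2-SVP in the gas phase, in electronic energy, between the reactant and the product, each at its lowest located minimum. Set against B3LYP-D3(BJ)/def2-SVP, ωB97X-D/def2-TZVP//B3LYP-D3(BJ)/def2-SVP raises the barrier, counted from the reactant at its lowest located minimum, by 6.4 kcal/mol; both barriers are in electronic energy in the gas phase.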